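Which bonds have to be made and broken, and between which atoms, in `CC(C)[N+:2]([BH3-:5])=[C:4](C)C>>CC(C)[N:2]([BH2:5])[CH:4](C)C`?

The step drawn here, read from left to right, is a hydride shift from boron to carbon in the Lewis adduct of a borane and an imine. The step starts from the Lewis adduct of the borane and the imine, and the B-N bond stays; the saddle point and the path are computed here for that adduct alone, in the gas phase.

Which named atoms take part? H5 passes from B5 to C4: the B5-H5 bond breaks and the H5-C4 bond forms. C4-N2 drops to a single bond.

What does the reactant carry at these atoms? It is one molecule with a formal positive charge on N2 and a formal negative charge on B5. N2 bears B5, an isopropyl group and the double bond to C4. B5 bears three hydrogens, H5 among them. C4 bears two methyl groups.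

What does the product carry? It is a neutral molecule with no formal charges. N2 bears B5 and two isopropyl groups, one of them built on C4, which bears the former H5 and its two methyl groups. B5 bears two hydrogens.

The level is B3LYP-D3(BJ)/def2-SVP throughout, and the kind of energy is electronic; no structure was relaxed in a solvent model: each such model acts on the gas-phase geometries as they are; a barrier is counted from the reactant at its lowest located minimum. This step's barrier stands at 27.0 kcal/mol in the gas phase and at 28.3 kcal/mol in a conductor-like polarizable continuum model of toluene; the shift with the change of medium is +1.3 kcal/mol. In the class as counted, 108 steps, a median shift of +1.4 kcal/mol is found, and a span of +1.0 kcal/mol to +1.8 kcal/mol for eight of ten; this step belongs to those counted and lies within that span. As for a further step of this class, the barrier in the gas phase plus 1.4 kcal/mol serves as the estimate of the one in the conductor-like model of toluene, plus or minus 0.4 kcal/mol, the farthest that the span runs from its median; that margin is on the change of medium alone. This step's barrier by the rule is 27.0 kcal/mol plus 1.4 kcal/mol, which is 28.4 kcal/mol, and the calculation in the conductor-like model of toluene has 28.3 kcal/mol; the gap, 0.1 kcal/mol, lies inside the margin; with nothing added the gap would be 1.3 kcal/mol.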